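`COC(=O)C[C:7]#[N+:8][S-:2].c1cncc([C:3]#[CH:5])c1>>COC(=O)C[c:7]1[n:8][s:2][c:3](-c2cccnc2)[cH:5]1`

`COC(=O)C[C:7]#[N+:8][S-:2].FC(F)[C:3]#[CH:5]>>COC(=O)C[c:7]1[n:8][s:2][c:3](C(F)F)[cH:5]1`

Taken from left to right as drawn, the one reaction is a 1,3-dipolar cycloaddition of a nitrile sulfide to an alkyne and so is the other.

One change separates the two drawings: the group on C3 is a 3-pyridyl ring in the 3-pyridyl member and a difluoromethyl group in the difluoromethyl member. Left-hand side, both members: two molecules. One is the nitrile sulfide, with the chain C7, N8, S2: C7 is triple-bonded to N8, N8 carries the formal plus charge, S2 the formal minus, and a methylene on C7 leads to the methyl ester. The other is a terminal alkyne, C3 triple-bonded to C5, with a hydrogen on C5. Right-hand side, both members: one molecule with a five-membered ring of one sulfur, one nitrogen and three carbons. Reading round it: C7, N8, S2, C3, C5, back to C7. New on the right are two bonds, C7-C5 and S2-C3. Gone on the right are the two triple bonds, with C7-N8 and C5-C3 now drawn as ring bonds, and the formal charges on N8 and S2. The changed group sits directly on C3, an atom whose bonds change, on both sides. On the left C3 is the alkyne carbon that carries the group; on the right C3 is the ring carbon bonded to S2, C5 and the group. The attachment atom is a ring carbon of the pyridine in the 3-pyridyl member and the carbon bearing both fluorines in the difluoromethyl member.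

Right-hand side less left-hand side, taken between the separate, relaxed molecules of the two sides: that is either member's reaction energy; a difference of 1.0 kcal/mol or less is too close to call; above that, the lower reaction energy is the more negative or less positive one; the same structures, those optimised in the gas phase, are used in both media; only the medium changes; the reaction energies stay electronic and at B3LYP-D3(BJ)/def2-SVP.

The 3-pyridyl member has a reaction energy of -84.2 kcal/mol in the gas phase, the difluoromethyl member one of -87.2 kcal/mol; the difluoromethyl member's reaction energy is the lower of the two, by 3.0 kcal/mol.

In a conductor-like polarizable continuum model of acetonitrile the 3-pyridyl member shows a reaction energy of -78.9 kcal/mol, the difluoromethyl member one of -81.3 kcal/mol: a difference of 2.4 kcal/mol, and the difluoromethyl member lies lower.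

The difluoromethyl member's reaction energy less the 3-pyridyl member's equals the energy of an exchange on paper, in which the difluoromethyl member's reaction runs forwards and the 3-pyridyl member's backwards.

The step from the gas phase to the conductor-like model of acetonitrile changes the reaction energy of the 3-pyridyl member by +5.3 kcal/mol and that of the difluoromethyl member by +5.9 kcal/mol: the difference goes from -3.0 kcal/mol to -2.4 kcal/mol, a change of 0.6 kcal/mol.

For 363 pairs from 281 reactions of the class, by size, reaction energies shift by 3.5 kcal/mol in the median and differences change by 0.4 kcal/mol; eight in ten differences change by no more than 1.0 kcal/mol; for the 186 pairs that can be ranked in the gas phase, the ranking in the conductor-like model of acetonitrile is the same in 168, reversed in 6 and too close to call in 12; that count includes this pair.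

On a further pair from this class, the difference in the conductor-like model of acetonitrile can be put equal to the one in the gas phase, a rule that is off by 1.0 kcal/mol or less eight times out of ten; the lower member stays the lower in 168 of 186 pairs that can be ranked; single reaction energies are shifted at least twice as much, 3.5 kcal/mol against 0.4 kcal/mol in the median; the 1.0 kcal/mol reflects how the differences scatter, not how accurate the continuum model is.

Carried over unchanged, this pair's difference would be off by 0.6 kcal/mol, within the 1.0 kcal/mol allowed; in the gas phase as in the conductor-like model of acetonitrile, the lower reaction energy belongs to the difluoromethyl member.

How often such an estimate holds was counted on some computed cases of the class; for further cases it may hold less often.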